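The question is how high the barrier of this step is and how that number depends on what is counted. In `C[C:2](C)=[N+:5]=[N-:4]`, C2 carries two methyl groups and is double-bonded to N5, which bears the positive charge, while N4 at the end bears the negative one. In `CCO[CH:8]=[C:7](C)C`, C8 carries an ethoxy group and a hydrogen, and its double-bond partner C7 carries two methyl groups. The step as drawn is `C[C:2](C)=[N+:5]=[N-:4].CCO[CH:8]=[C:7](C)C>>CCO[C@@H:8]1[N:4]=[N:5][C:2](C)(C)[C:7]1(C)C`. Two bonds form, C2-C7 and N4-C8, and a ring of five atoms closes. C2-N5 drops to a single bond, and C7-C8 drops to a single bond.

The step drawn here, read from left to right, is a 1,3-dipolar cycloaddition of a diazo compound to an alkene.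

The forecaster reasoned that a diazo compound would seek an electron-poor alkene. It judged both partners electron-rich and expected a wide frontier-orbital gap. Two carbons with two methyl groups each would have to meet at C2-C7, and that should raise the barrier. The forecaster reasoned that trading two pi bonds for two sigma bonds should make the reaction strongly favourable. It expected the four methyl groups on adjacent quaternary carbons and the lost conjugation of both partners to eat into that gain.

How high is the climb? Unless something else is named, barriers are counted from the separated molecules and given in electronic energy, in the gas phase, at ωB97M-V/def2-TZVP//B3LYP-D3(BJ)/def2-SVP. The calculation gives a barrier that comes to 18.6 kcal/mol in electronic energy above the separated molecules at ωB97M-V/def2-TZVP//B3LYP-D3(BJ)/def2-SVP in the gas phase. The blind forecast of 27.0 kcal/mol for the barrier in electronic energy above the separated molecules at ωB97M-V/def2-TZVP//B3LYP-D3(BJ)/def2-SVP in the gas phase lies 8.4 kcal/mol over the calculated value.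

The same saddle point can be counted in other kinds of energy. Zero-point energy enters at the next stage of the count, with a barrier that comes to 20.1 kcal/mol in electronic energy with zero-point energy above the separated molecules at ωB97M-V/def2-TZVP//B3LYP-D3(BJ)/def2-SVP in the gas phase. The enthalpy of activation is the difference in enthalpy between the saddle point and the separated molecules, with zero-point and thermal terms included in each. On that scale the step shows a barrier that comes to 19.2 kcal/mol in enthalpy above the separated molecules at ωB97M-V/def2-TZVP//B3LYP-D3(BJ)/def2-SVP in the gas phase. Free energy comes next, with a barrier that comes to 34.0 kcal/mol in free energy (harmonic, 1 atm) above the separated molecules at ωB97M-V/def2-TZVP//B3LYP-D3(BJ)/def2-SVP in the gas phase. The barrier, counted from the separated molecules, rises by 15.4 kcal/mol when free energy (harmonic, 1 atm) takes the place of electronic energy at B3LYP-D3(BJ)/def2-SVP in the gas phase. The treatment of the low modes then gives a barrier that comes to 34.2 kcal/mol in free energy (low modes after Grimme, 1 atm) above the separated molecules at ωB97M-V/def2-TZVP//B3LYP-D3(BJ)/def2-SVP in the gas phase. A change of standard state gives a barrier that comes to 32.1 kcal/mol in free energy (harmonic, 1 M) above the separated molecules at ωB97M-V/def2-TZVP//B3LYP-D3(BJ)/def2-SVP in the gas phase. Both changes at once give a barrier that comes to 32.3 kcal/mol in free energy (low modes after Grimme, 1 M) above the separated molecules at ωB97M-V/def2-TZVP//B3LYP-D3(BJ)/def2-SVP in the gas phase.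

The level can be varied on fixed geometries as well. One set of structures, the saddle point and the minima on both sides as optimised at B3LYP-D3(BJ)/def2-SVP, gives a barrier in electronic energy above the separated molecules in the gas phase of 14.3 kcal/mol at B3LYP-D3(BJ)/def2-SVP, 13.6 kcal/mol at B3LYP-D3(BJ)/6-31G(d), 17.6 kcal/mol at B3LYP-D3(BJ)/def2-TZVP, 17.1 kcal/mol at M06-2X/6-311+G(d,p) and 18.6 kcal/mol at ωB97M-V/def2-TZVP. For the first alternative, in electronic energy in the gas phase, the change from B3LYP-D3(BJ)/def2-SVP to B3LYP-D3(BJ)/6-31G(d)//B3LYP-D3(BJ)/def2-SVP moves the barrier, counted from the separated molecules, by 0.7 kcal/mol: the two values count as about the same. For the second, in electronic energy in the gas phase, the change from B3LYP-D3(BJ)/def2-SVP to B3LYP-D3(BJ)/def2-TZVP//B3LYP-D3(BJ)/def2-SVP raises the barrier, counted from the separated molecules, by 3.3 kcal/mol. With a new functional and basis set, in electronic energy in the gas phase, the change from B3LYP-D3(BJ)/def2-SVP to M06-2X/6-311+G(d,p)//B3LYP-D3(BJ)/def2-SVP raises the barrier, counted from the separated molecules, by 2.8 kcal/mol.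

The step leads to the ring. The path ends with a reaction energy that comes to -34.3 kcal/mol in electronic energy between the minima at the two ends of the path at ωB97M-V/def2-TZVP//B3LYP-D3(BJ)/def2-SVP in the gas phase. The two sides show a reaction energy that comes to -41.4 kcal/mol in electronic energy between the separate, relaxed molecules of the two sides at ωB97M-V/def2-TZVP//B3LYP-D3(BJ)/def2-SVP in the gas phase. The geometry's own level shows a reaction energy that comes to -24.4 kcal/mol in electronic energy between the minima at the two ends of the path at B3LYP-D3(BJ)/def2-SVP in the gas phase. On the overall energy change, the blind forecast of -28.0 kcal/mol for the reaction energy in electronic energy between the separate, relaxed molecules of the two sides at ωB97M-V/def2-TZVP//B3LYP-D3(BJ)/def2-SVP in the gas phase lies 13.4 kcal/mol over the calculated value.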